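`C[N:7]1[C:2](=O)[CH2:4][C@H:5]1c1cccc(C(F)(F)F)c1`

What becomes of C4-C2, C5-N7, C4-C5 and N7-C2 in `C[N:7]1[C:2](=O)[CH2:4][C@H:5]1c1cccc(C(F)(F)F)c1>>C[N:7]=[C:2]=O.FC(F)(F)c1cccc([CH:5]=[CH2:4])c1`? As drawn, from left to right, this step is a [2+2] cycloreversion of a beta-lactam to an alkene and an isocyanate.

The reactant `C[N:7]1[C:2](=O)[CH2:4][C@H:5]1c1cccc(C(F)(F)F)c1` contains a four-membered ring, which runs from N7 through C2, C4 and C5 and back to N7. N7 carries a methyl group and is bonded to C2 and C5. C2 is the ring carbonyl carbon: it bears a double bond to oxygen and single bonds to N7 and C4. C4 is a methylene group, bonded to C2 and C5. C5 is the one stereocentre of the molecule and bears a hydrogen, N7, C4 and an aryl ring. That aryl ring carries a trifluoromethyl group at the meta position with respect to C5. No bond of the aryl ring, the trifluoromethyl group or the methyl group stands among those that change.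

Two bonds break, C4-C2 and C5-N7, and they are opposite edges of the ring. No bond forms between atoms that were apart in the reactant. The two remaining ring bonds, N7-C2 and C4-C5, each rise to a double bond, and the ring falls into two molecules. In the isocyanate `C[N:7]=[C:2]=O`, C2 now bears double bonds to N7 and to oxygen, and N7 bears the methyl group and no other substituent. In the alkene `[CH2:4]=[CH:5]c1cccc(C(F)(F)F)c1`, C4 is a methylene end, and C5 bears a hydrogen and the aryl ring and is no longer a stereocentre.

Both barriers count from the reactant at its lowest located minimum, at B3LYP-D3(BJ)/def2-SVP in the gas phase, with geometries and harmonic frequencies of that level; in this class one molecule passes through the saddle point. Zero-point energy is what a molecule's vibrations keep at absolute zero; a barrier takes in its change from starting point to saddle point. This reaction's barrier: 49.4 kcal/mol in electronic energy, 47.0 kcal/mol with zero-point energy; the correction is -2.4 kcal/mol. In the 43 reactions counted for this class the median correction is -3.3 kcal/mol, four in five from -3.5 kcal/mol to -2.5 kcal/mol. Among these reactions a correction of -3.3 kcal/mol brought the electronic barrier to the one with zero-point energy, within a margin of 0.8 kcal/mol, in at least four cases in five. For this reaction the median correction gives 46.1 kcal/mol, the computed barrier 47.0 kcal/mol: a gap of 0.9 kcal/mol, outside the margin.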